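What stands on the reacting atoms? The reaction as drawn is `CCCOC(=O)[N:9]=[S@@:1](C)[CH2:5][CH3:4]>>CCCOC(=O)[NH:9][S:1]C.[CH2:5]=[CH2:4]`. A propoxycarbonyl group sits on N9, and a methyl group and an ethyl group sit on S1. In that ethyl group, C5 is the carbon bound to S1, and C4 is the methyl end that carries H4.

The step drawn here, read from left to right, is a syn elimination of a sulfilimine over five centres, the nitrogen taking the beta hydrogen, giving an alkene and a sulfenamide.

Which molecules stand on each side? The left side holds one molecule, the sulfilimine `CCCOC(=O)N=[S@@](C)CC`. The right side holds two, the sulfenamide `CCCOC(=O)NSC` and ethene `C=C`.

Which bonds are gone, and which are new? H4-C4 breaks and C5-S1 breaks. The new bond is H4-N9. C4-C5 rises to a double bond. The nitrogen-sulfur link is drawn double in the sulfilimine and single in the sulfenamide.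

What changes at the reacting atoms themselves? N9 bears no hydrogen on the left and bears the former H4 on the right. S1 is drawn as a stereocentre on the left and carries no stereo mark on the right. C4 and C5 end as the two methylene ends of ethene.

Both reaction energies are taken between the separate, relaxed molecules of the two sides, the reactant side's energy being taken off the product side's; the class is one in which one molecule becomes two; geometries, harmonic frequencies and energies are all computed at B3LYP-D3(BJ)/def2-SVP in the gas phase; each species counts as an ideal gas at 1 atm, 298.15 K; what is called the entropy term is minus the temperature times the change of entropy: plus where entropy is lost, minus where it is gained. A correction of -13.5 kcal/mol leads from this step's reaction energy of -5.7 kcal/mol in electronic energy to -19.2 kcal/mol in free energy. By itself the entropy term is -11.9 kcal/mol: each of the two products has translation and rotation of its own, where the one reactant had a single share; beside the entropy term stands -1.6 kcal/mol of zero-point energy and thermal enthalpy. Over 8,900 computed steps of every class in which one molecule becomes two (up to 27 non-hydrogen atoms), the median correction is -15.2 kcal/mol, four in five from -17.1 kcal/mol to -13.4 kcal/mol; so the rule by the count of molecules reads, for a step of no known class: its electronic reaction energy less 15.2 kcal/mol, with 1.9 kcal/mol as the margin. That margin comes from the steps counted, most of which lose a small molecule, and does not hold for every class: many steps that split a molecule take off about 18 kcal/mol. Counting this class alone, 95 steps give a median correction of -13.7 kcal/mol, four in five between -15.0 kcal/mol and -13.3 kcal/mol; this step lies inside that range. The reaction energy in free energy of a further step of this class is estimated as its electronic reaction energy less 13.7 kcal/mol, the margin being 1.3 kcal/mol (how far that range reaches from its median: at least four in five of the counted steps stay within that margin); what the margin covers is the correction's spread, not the error of a reaction energy. For this step the estimate by the count of molecules is -20.9 kcal/mol, the computed value -19.2 kcal/mol: 1.7 kcal/mol away, inside the count's margin of 1.9 kcal/mol. The class's rule, worked likewise: -5.7 kcal/mol less 13.7 kcal/mol gives -19.4 kcal/mol, and that lies 0.2 kcal/mol from the computed -19.2 kcal/mol, inside the class's margin of 1.3 kcal/mol; here the class's rule comes nearer.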